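`CN(C)C(=O)[C:2]1=[C:4](C)[CH2:5][O:7][C:1](=O)[CH2:9]1`

Which bonds have to be made and which have to be broken between C1, C2, C4, C5, O7 and C9? They are read off the reaction as drawn: `CN(C)C(=O)[C:2]1=[C:4](C)[CH2:5][O:7][C:1](=O)[CH2:9]1>>CN(C)C(=O)[C:2]([C:4](C)=[CH2:5])=[CH2:9].O=[C:1]=[O:7]`.

The step drawn here, read from left to right, is a retro-hetero-Diels-Alder loss of carbon dioxide from a 3,6-dihydro-2-pyranone to a diene.

What breaks? Two bonds break, C9-C1 and C5-O7.

What is made? No bond joins two atoms that were apart in the reactant. The new double bonds stand on pairs of atoms that are joined already: C9-C2 rises to a double bond, C4-C5 rises to a double bond, and O7-C1 rises to a double bond. C2-C4, the double bond of the ring, drops to a single bond.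

What sits at these atoms in the reactant? The reactant `C[C:4]1=[C:2](C(=O)N(C)C)[CH2:9][C:1](=O)[O:7][CH2:5]1` is a six-membered ring of C1, C9, C2, C4, C5 and O7. C1 is the carbonyl carbon of the ring ester, bonded to the ring oxygen O7 and to C9. C9 is a methylene group between C1 and C2, and C5 is a methylene group between C4 and O7. C2 bears the dimethylamide group and C4 bears a methyl group.

Does any hydrogen change its place? None does: C5 and C9 each keep their two hydrogens, and no bond of the dimethylamide group or of the methyl group is among those that change.

What is new on the product side? The ring is gone. The open-chain diene `[CH2:5]=[C:4](C)[C:2](=[CH2:9])C(=O)N(C)C` ends in the methylene carbons C9 and C5, and beside it stands carbon dioxide `O=[C:1]=[O:7]`, which holds C1 and O7.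

Gas phase, electronic energies, barriers from the reactant at its lowest located minimum; the geometries come from B3LYP-D3(BJ)/def2-SVP.

This step's barrier reads 47.4 kcal/mol at M06-2X/def2-TZVP and 45.7 kcal/mol at ωB97M-V/def2-TZVP, a move by -1.7 kcal/mol.

Among the 476 steps of its class computed alike the median move is -1.4 kcal/mol; between -1.8 kcal/mol and -0.9 kcal/mol lie eight of ten: this step lies inside that span.

What to allow for on a next step of this class computed alike: 0.5 kcal/mol around the barrier at M06-2X/def2-TZVP with the class's median added, as in eight of ten or more of these steps.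

Tried on this step: 46.0 kcal/mol expected, 45.7 kcal/mol found at ωB97M-V/def2-TZVP: off by 0.3 kcal/mol, inside the allowance.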